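Which bonds are made and broken in `C[C@@H:3](C(=O)C(F)(F)F)[c:8]1[n:4][o:7][c:1](=O)[o:6]1>>C[C@@H:3](C(=O)C(F)(F)F)[N:4]=[C:8]=[O:6].O=[C:1]=[O:7]`, and what is each molecule on the two sides?

As drawn, from left to right, this step is a loss of carbon dioxide from a dioxazolone to an isocyanate (the Lossen type).

C3-N4 is the one new bond, and C3-C8, N4-O7 and C1-O6 are the three that break. The reactant holds a five-membered ring of two carbons, two oxygens and one nitrogen. Round that ring, C8 is double-bonded to N4, N4 is joined to O7, O7 to C1, C1 to O6, and O6 back to C8. C1 also carries a carbonyl oxygen outside the ring, and C8 carries the side chain through C3. C3 bears a hydrogen, a methyl group and a ketone carbonyl carbon, which in turn bears a trifluoromethyl group. C3 is a stereocentre as drawn. The product side has two molecules. In the isocyanate, N4 stands on C3 in the place of C8, N4 is double-bonded to C8, and C8-O6 rises to a double bond. Carbon dioxide is made up of C1, O7 and the carbonyl oxygen of C1, and O7-C1 rises to a double bond.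

All energies are electronic energies in the gas phase; each reaction energy is taken between the separate, relaxed molecules of the two sides; the geometries come from B3LYP-D3(BJ)/def2-SVP and stay the same at both levels. At B3LYP/def2-SVP this step's reaction energy is -46.2 kcal/mol; at B3LYP-D3(BJ)/def2-SVP it is -42.6 kcal/mol, a shift of +3.6 kcal/mol. For this class (256 counted steps), the shift has a median of +3.5 kcal/mol, eight of ten from +3.2 kcal/mol to +4.2 kcal/mol; this step, one of those counted, lies inside that span. Given a further step of the class, the estimate of the reaction energy at B3LYP-D3(BJ)/def2-SVP is the value at B3LYP/def2-SVP plus 3.5 kcal/mol, give or take 0.7 kcal/mol, as far as that span reaches from the median; such a margin covers the move from one level to the other and says nothing of the error left at the second. Applied to this step, the rule turns -46.2 kcal/mol into -42.7 kcal/mol (plus 3.5 kcal/mol), where B3LYP-D3(BJ)/def2-SVP gives -42.6 kcal/mol, a gap of 0.1 kcal/mol, inside the margin.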